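In `FC(F)(F)[C:3]([CH:1]=[CH2:2])=[O:4]` the carbonyl carbon C3 carries a trifluoromethyl group and the carbonyl oxygen O4, and bonded to it stands C1, which bears one hydrogen and is double-bonded to the methylene carbon C2. In `C1CO[CH:8]=[CH:7]C1` the alkene carbon C8 bears one hydrogen and the ring oxygen, and the alkene carbon C7 bears one hydrogen and a ring methylene group. The two combine to `FC(F)(F)[C:3]1=[CH:1][CH2:2][C@H:7]2CCCO[C@H:8]2[O:4]1`. The step drawn here, read from left to right, is a hetero-Diels-Alder reaction of a heterodiene with an alkene. The left-hand molecule is a ketone whose atoms O4, C3, C1 and C2 make up the heterodiene. The right-hand molecule is a six-membered ring of five carbons and one oxygen, and its double bond C7-C8 is the alkene of the step. On the product side two bonds are new: C2-C7 forms between the methylene carbon and the alkene carbon bearing the ring methylene group, and O4-C8 forms between the carbonyl oxygen and the alkene carbon bearing the ring oxygen. C3-O4, C2-C1 and C7-C8 each drop to a single bond, and C1-C3 rises to a double bond. O4, C3, C1, C2, C7 and C8 make up a new six-membered ring, fused to the original ring at C7-C8. C8 is bonded to two oxygens, O4 and the oxygen of the original ring, and C7 and C8 are both drawn with a defined configuration. The two levels differ in how the energy is computed, not in the structures: the geometries are those of B3LYP-D3(BJ)/def2-SVP; electronic energies in the gas phase are used throughout; by reaction energy is meant the difference between the separate, relaxed molecules of the two sides. For this step the calculation gives a reaction energy of -37.4 kcal/mol at B3LYP-D3(BJ)/def2-SVP and of -30.0 kcal/mol at B3LYP-D3(BJ)/def2-TZVP, a shift of +7.4 kcal/mol. Within the class, over 174 counted steps, the shift has its median at +7.1 kcal/mol; +6.6 kcal/mol to +7.9 kcal/mol holds eight of ten; this step, one of those counted, lies inside that span. On a further step of the class, its reaction energy at B3LYP-D3(BJ)/def2-SVP plus 7.1 kcal/mol stands for the one at B3LYP-D3(BJ)/def2-TZVP, give or take 0.8 kcal/mol, that span's farthest reach from its median; the margin is on the shift between the two levels alone, not on how accurate either level is. On this step: -37.4 kcal/mol plus 7.1 kcal/mol gives -30.3 kcal/mol, against -30.0 kcal/mol at B3LYP-D3(BJ)/def2-TZVP; the difference, 0.3 kcal/mol, is inside the margin.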